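`O=[C:5]=[CH:2]F.C1COC(C[CH:9]=[O:3])O1>>O=[C:5]1[C@@H:2](F)[C@@H:9](CC2OCCO2)[O:3]1`

`C[CH:2]=[C:5]=O.C1COC(C[CH:9]=[O:3])O1>>C[C@@H:2]1[C:5](=O)[O:3][C@@H:9]1CC1OCCO1`

Taken from left to right as drawn, each of the two reactions is a [2+2] cycloaddition of a ketene with a carbonyl compound to a beta-lactone.

Both reactions share one partner, the aldehyde `[O:3]=[CH:9]CC1OCCO1`, with C9 as its carbonyl carbon and O3 as its carbonyl oxygen. On the left-hand side of the fluoro member, this aldehyde stands beside the ketene `O=[C:5]=[CH:2]F`. On the left-hand side of the methyl member, it stands beside the ketene `C[CH:2]=[C:5]=O`. In both ketenes, C5 is the central carbon and C2 is the end carbon, carrying one hydrogen and the group that varies. The right-hand side is a single molecule: `O=[C:5]1[C@@H:2](F)[C@@H:9](CC2OCCO2)[O:3]1` for the fluoro member and `C[C@@H:2]1[C:5](=O)[O:3][C@@H:9]1CC1OCCO1` for the methyl member. Each has a four-membered ring of three carbons and one oxygen.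

The right-hand side has two bonds that the left-hand side lacks: C2-C9 and C5-O3. They close the ring, which runs C2, C5, O3, C9 and back to C2. What is gone is one bond of each of two double bonds: C2-C5 drops to a single bond, and C9-O3 drops to a single bond.

The one group changed is the fluoro group of the fluoro member, which is a methyl group in the methyl member. On the left-hand side it sits on C2, an atom whose bonds change. On the right-hand side it sits on that same atom, now a ring carbon bonded to C5 and C9.

Lower means more negative or less positive, and a lower member is named only where the two differ by more than 1.0 kcal/mol; what is compared throughout is the electronic reaction energy in the gas phase; the structures of reactants and products were optimised once, at B3LYP-D3(BJ)/def2-SVP, and both levels use them; right-hand side less left-hand side, taken between the separate, relaxed molecules of the two sides: that is either member's reaction energy.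

At B3LYP-D3(BJ)/def2-SVP, -46.0 kcal/mol is computed as the reaction energy of the fluoro member, -35.6 kcal/mol as that of the methyl member: the fluoro member is lower in reaction energy by 10.4 kcal/mol.

Taken at B3LYP-D3(BJ)/def2-TZVP, the reaction energy is -38.7 kcal/mol in the fluoro member's case and -28.7 kcal/mol in the methyl member's: the fluoro member is lower in reaction energy by 10.0 kcal/mol.

Subtracting the fluoro member's reaction energy from the methyl member's gives the energy of a formal exchange: the methyl member's reaction forwards, the fluoro member's backwards.

From B3LYP-D3(BJ)/def2-SVP to B3LYP-D3(BJ)/def2-TZVP, +7.3 kcal/mol is the shift of the fluoro member's reaction energy and +6.9 kcal/mol that of the methyl member's; the difference was +10.4 kcal/mol and becomes +10.0 kcal/mol: a change of 0.4 kcal/mol.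

From 357 reactions of this class 461 pairs were formed and counted: signs aside, the median is 6.2 kcal/mol for a reaction energy's shift and 0.4 kcal/mol for a difference's change, and 1.1 kcal/mol bounds the change in eight pairs out of ten; 393 pairs can be ranked at B3LYP-D3(BJ)/def2-SVP, and at B3LYP-D3(BJ)/def2-TZVP the ranking is unchanged in 382, reversed in none and lost, as too close, in 11; this pair was itself counted for the class.

For one more pair from the class, take the difference as it stands at B3LYP-D3(BJ)/def2-SVP and use that value at B3LYP-D3(BJ)/def2-TZVP: eight pairs out of ten stay within 1.1 kcal/mol; in 382 of the 393 ranked pairs the lower member stays the same; single reaction energies are shifted at least twice as much, 6.2 kcal/mol against 0.4 kcal/mol in the median; the accuracy of either level is not what these counts test.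

The rule, applied to this pair, misses by 0.4 kcal/mol, within the 1.1 kcal/mol allowed; and the fluoro member keeps the lower reaction energy from B3LYP-D3(BJ)/def2-SVP to B3LYP-D3(BJ)/def2-TZVP.

How often such an estimate holds was counted on some computed cases of the class; for further cases it may hold less often.

With the geometries unchanged, a better level, ωB97M-V/def2-TZVP, gives reaction energies of -45.8 kcal/mol for the fluoro member and -35.5 kcal/mol for the methyl member.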